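I start with what is drawn. One partner is `CC(=O)[N-:8]/[N+:9](C)=[N:1]/C`. I see three nitrogens in a row: N8, N9, N1. N8 carries the acetyl group and the formal negative charge. N9 carries a methyl group and the formal positive charge. N1 carries a methyl group and is double-bonded to N9. The other partner is `C1CC1[C:4]#[CH:5]`. C4 bears the cyclopropyl group. C5 bears a hydrogen and nothing else. C4 and C5 are joined by a triple bond.

The two ends of the nitrogen chain are N8 and N1. Each can reach one alkyne carbon, so a five-membered ring closes. I count two ways to pair the ends.

The first pairing is path 1: `CC(=O)[N-:8]/[N+:9](C)=[N:1]/C.C1CC1[C:4]#[CH:5]>>CC(=O)[N:8]1[N:9](C)[N:1](C)[CH:5]=[C:4]1C1CC1`. N1-C5 forms and N8-C4 forms. N1-N9 drops to a single bond, and C4-C5 drops to a double bond. The ring that results is `CC(=O)[N:8]1[C:4](C2CC2)=[CH:5][N:1](C)[N:9]1C`. There the acetyl-bearing N8 sits beside the cyclopropyl-bearing C4, and N1 sits beside C5.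

The second pairing is path 2: `CC(=O)[N-:8]/[N+:9](C)=[N:1]/C.C1CC1[C:4]#[CH:5]>>CC(=O)[N:8]1[N:9](C)[N:1](C)[C:4](C2CC2)=[CH:5]1`. N1-C4 forms and N8-C5 forms. N1-N9 again drops to a single bond, and C4-C5 to a double bond. That ring is `CC(=O)[N:8]1[CH:5]=[C:4](C2CC2)[N:1](C)[N:9]1C`. There N8 sits beside C5, and N1 sits beside C4.

Same atoms, same ring size, two placements of the cyclopropyl group. The question is how high each barrier is.

Before any number, I go through what the forecaster reasoned. The forecaster reasoned that N8 would be the nucleophilic end of the nitrogen chain. It reasoned that the frontier orbitals of the alkyne would be polarised toward C5. The forecaster argued that pairing those two ends would mean forming N8-C5 on path 2. The forecaster thought that path 1 would put the acetyl group right beside the cyclopropyl group. It thought that path 2 would leave the acetyl group beside a bare hydrogen. The forecaster judged that arrangement to be the more comfortable one. The forecaster expected that path 2 would have the lower barrier, and it guessed a size for the gap.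

Now the energies. Unless something else is named, an energy here is an electronic energy at ωB97M-V/def2-TZVP on geometries from B3LYP-D3(BJ)/def2-SVP in the gas phase, and a barrier is counted from the separated molecules. The blind forecast that path 2 would have the lower barrier does not hold: the barrier in electronic energy above the separated molecules at ωB97M-V/def2-TZVP//B3LYP-D3(BJ)/def2-SVP in the gas phase on path 1, 11.6 kcal/mol, is lower than that on path 2, 15.4 kcal/mol. On the size of the gap, the blind forecast of 2.5 kcal/mol for the gap by which path 2 would lie below the other, both barriers taken in electronic energy above the separated molecules at ωB97M-V/def2-TZVP//B3LYP-D3(BJ)/def2-SVP in the gas phase, came out 6.3 kcal/mol too large. Set side by side, the barrier in electronic energy above the separated molecules at ωB97M-V/def2-TZVP//B3LYP-D3(BJ)/def2-SVP in the gas phase of path 2 lies 3.8 kcal/mol above that of path 1. Path 1 is favoured over path 2, of the paths computed.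

Now I go inside the transition states. By bond order is meant the Wiberg bond order in the IAO basis, at B3LYP-D3(BJ)/def2-SVP. I take path 1 and its two new bonds. N1-C5 has made 33% of its change in bond order at the transition state of path 1, and N8-C4 has made 25% of its change in bond order. I take path 2 next. N1-C4 has made 28% of its change in bond order at the transition state of path 2, and N8-C5 has made 33% of its change in bond order. Set against each other, the mean share of their change in bond order that the two forming bonds have made at the transition state of path 1, 29%, and that at the transition state of path 2, 30%, are about the same. For the place on the path, the transition state is early in both paths.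

How evenly do the two new bonds grow on each path? The synchronicity at the transition state of path 2, 0.91, is larger than that at the transition state of path 1, 0.85.

And the products? The reaction energy in electronic energy between the separate, relaxed molecules of the two sides at ωB97M-V/def2-TZVP//B3LYP-D3(BJ)/def2-SVP in the gas phase on path 2, -65.8 kcal/mol, is lower than that on path 1, -64.5 kcal/mol.

Finally, the barrier in electronic energy above the separated molecules at B3LYP-D3(BJ)/def2-SVP in the gas phase on path 1, 5.3 kcal/mol, is lower than that on path 2, 8.6 kcal/mol.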